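`O/[N:3]=[CH:8]/O.C[CH:5]=[CH2:9]`

The bonds C9-C8, C5-N3, C5-C9 and C8-N3 are the ones at stake in `O/[N:3]=[CH:8]/O.C[CH:5]=[CH2:9]>>C[CH:5]1[N:3](O)[CH:8](O)[CH2:9]1`. The steps of one class all share one pattern of changing bonds between the same elements; in this step a carbon-carbon bond forms, a carbon-nitrogen bond forms, a carbon-carbon double bond becomes a single bond and a carbon-nitrogen double bond becomes a single bond; the members are steps that start from two molecules, taken from a public data set and computed anew. The sorting looks at the changing bonds and at which of them share an atom, at nothing beyond in the molecules; the members hold up to 10 non-hydrogen atoms.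

The molecule `O/[CH:8]=[N:3]/O` is built round one double bond, C8-N3, with a hydroxy group at each end of it: N3 bears a hydroxy group on the nitrogen, and C8 bears a hydroxy group and one hydrogen. The molecule `[CH2:9]=[CH:5]C` is propene, in which C5 carries the methyl group and one hydrogen, and C9 is the methylene end of the C5-C9 double bond. Both molecules are neutral as drawn, and each is an open chain. C9-C8 forms between the methylene end and the hydroxy-bearing carbon, and C5-N3 forms between the methyl-bearing carbon and the nitrogen. C5-C9 drops to a single bond, and C8-N3 drops to a single bond. At the saddle point the reacting atoms form a ring of four atoms. The product `C[CH:5]1[CH2:9][CH:8](O)[N:3]1O` has a new ring of four atoms, one nitrogen and three carbons: N3 now has three single bonds, to C5, C8 and its hydroxy oxygen, C8 bears a hydroxy group and a hydrogen, C9 is a methylene unit, and C5 bears the methyl group and a hydrogen.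

Gas phase, electronic energies, barriers from the separated molecules; the geometries come from B3LYP-D3(BJ)/def2-SVP. From B3LYP-D3(BJ)/def2-SVP to ωB97M-V/def2-TZVP this step's barrier goes from 62.2 kcal/mol to 64.7 kcal/mol: by +2.5 kcal/mol. Eight of ten of the 85 steps of its class computed alike show a move between +1.2 kcal/mol and +4.6 kcal/mol, with a median of +2.7 kcal/mol: this step lies inside that span. What carries over to a next step computed alike is the barrier at B3LYP-D3(BJ)/def2-SVP plus the class's median, with an allowance of 1.9 kcal/mol, as an estimate of the barrier at ωB97M-V/def2-TZVP: it held in eight of ten or more of these steps. With nothing added this step's barriers at B3LYP-D3(BJ)/def2-SVP and at ωB97M-V/def2-TZVP lie 2.5 kcal/mol apart; adding the median gives 64.9 kcal/mol and leaves 0.2 kcal/mol: within the allowance. This step is one of the 85 steps counted.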